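On seeing the two structures, the forecaster thought of a group transfer around a closed loop, with an alkyl carbon travelling where a hydrogen would usually travel. Let us put the molecules on the board before we follow that thought. To name them: partner A is `C[CH2:7][N:1](C)[OH:6]`, which bears N1, O6, C7 and H6, and partner B is `[CH2:3]=[NH:4]`, which bears C3 and N4. The labelled reaction is `[NH:4]=[CH2:3].C[N:1]([OH:6])[CH2:7]C>>C[N:1]=[O:6].C[CH2:7][CH2:3][NH2:4]`. Reading it off the drawing, C3-C7 forms and N4-H6 forms, while C7-N1 breaks and H6-O6 breaks. The reacting atoms C7, N1, O6, H6, N4 and C3 make a ring of six atoms at the saddle point.

Now the forecaster's reasoning. The forecaster reasoned that the difficulty should lie in the migration of the ethyl carbon. It reasoned that a saturated carbon would have to carry its bonding electrons across the ring, and that its bond to nitrogen should stretch a good way before overlap with the imine carbon could begin. The forecaster concluded that the barrier should stand above that of an ordinary hydrogen transfer of this type. The forecaster thought the two methyl groups would change this very little. For the geometry, the forecaster expected the carbon-nitrogen cleavage to be the hardest event and to be advanced at the saddle point. The hydrogen was expected to sit roughly midway between oxygen and nitrogen. The forecaster judged that the position of the transition state should be central, and it argued that the product side would lie only somewhat below the reactant side.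

We turn to the optimised structures, starting with the bond that carries the ethyl group. In the reactant complex we find C7-N1 measuring 1.45 Å at the reactant end of the path, and the saddle point has C7-N1 measuring 2.08 Å at the transition state. On this distance, the forecast of 2.12 Å for C7-N1 was 0.04 Å too long, which counts as a hit. The partner bond on the same carbon comes next: the calculation shows C3-C7 measuring 2.41 Å, against C3-C7 measuring 1.54 Å at the product end of the path.

Then the hydrogen. It starts with H6-O6 measuring 0.99 Å at the reactant end of the path, and the saddle point geometry has H6-O6 measuring 1.54 Å at the transition state. The forecast of 1.25 Å for H6-O6 was 0.29 Å too short. On the receiving side of the hydrogen the computed structure gives N4-H6 measuring 1.08 Å.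

How far has each bond come? A word on terms: by bond order is meant the Wiberg bond order in the IAO basis, by charge the IAO charge, at B3LYP-D3(BJ)/def2-SVP. For the two bonds at the hydrogen, H6-O6 stands at 78% of its change in bond order at the transition state, and N4-H6 stands at 76% of its change in bond order. For the two bonds at the ethyl carbon, C7-N1 stands at 53% of its change in bond order, and C3-C7 stands at 30% of its change in bond order. Over the whole set, the four forming and breaking bonds have made 59% of their change in bond order on average. As to where the saddle point lies on the path, the blind forecast that the transition state would be central holds: the saddle point is central.

What remains is the height of the climb. Our convention for energies: unless something else is named, an energy here is an electronic energy at ωB97M-V/def2-TZVP on geometries from B3LYP-D3(BJ)/def2-SVP in the gas phase, and a barrier is counted from the complex of the two partners. Between the two ends the calculation finds a 1.2 kcal/mol reaction energy in electronic energy between the minima at the two ends of the path at ωB97M-V/def2-TZVP//B3LYP-D3(BJ)/def2-SVP in the gas phase. For the climb itself we can look across the functionals: with the saddle point and the minima on both sides kept as optimised at B3LYP-D3(BJ)/def2-SVP, the barrier in electronic energy above the complex of the two partners in the gas phase comes to 66.4 kcal/mol at B3LYP-D3(BJ)/def2-SVP, 77.5 kcal/mol at M06-2X/def2-TZVP and 78.0 kcal/mol at ωB97M-V/def2-TZVP. Against that last value, the blind forecast of 50.0 kcal/mol for the barrier in electronic energy above the complex of the two partners at ωB97M-V/def2-TZVP//B3LYP-D3(BJ)/def2-SVP in the gas phase was 28.0 kcal/mol too low.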